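In `CC[O:4][C@:5]1(CN(C)C(C)=O)[N:9]=[N:7]1>>CC[O:4][C:5]CN(C)C(C)=O.[N:9]#[N:7]`, the bonds C5-N9 and C5-N7 have to break and none has to form: what does that leave at C5, at N7 and at N9, and where does the barrier of the step stand in its class?

The step drawn here, read from left to right, is a loss of dinitrogen from a diazirine to a carbene.

The reactant `CC[O:4][C:5]1(CN(C)C(C)=O)[N:9]=[N:7]1` contains a three-membered ring of C5, N7 and N9, in which N7 and N9 are joined by a double bond and each is bonded to C5. Beyond the ring, C5 carries two groups. One is an ethoxy group, attached through O4. The other is a methylene group, which is bonded to a nitrogen bearing a methyl group and an acetyl group. N7 and N9 leave C5 as one molecule, `[N:9]#[N:7]`, and N9-N7 rises to a triple bond. In the other product, `CC[O:4][C:5]CN(C)C(C)=O`, C5 has two neighbours, O4 and the methylene carbon, and carries no hydrogen. No formal charge is drawn on any atom of the three species.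

Every barrier here is an electronic energy at B3LYP-D3(BJ)/def2-SVP; no structure was relaxed in a solvent model: each such model acts on the gas-phase geometries as they are; each barrier stands above the reactant at its lowest located minimum. For this step a barrier of 26.9 kcal/mol in a conductor-like polarizable continuum model of acetonitrile stands beside one of 27.2 kcal/mol in the SMD (solvation model based on density) continuum model of acetonitrile: the change of model shifts the barrier by +0.3 kcal/mol. Looking at all 105 counted steps of this class, the shifts centre on a median of +0.6 kcal/mol, with eight of ten inside +0.1 kcal/mol to +1.0 kcal/mol; this step, itself counted, lies within that span. As for a further step of this class, its barrier in the conductor-like model of acetonitrile plus 0.6 kcal/mol stands for the one in the SMD model of acetonitrile, in most cases within 0.5 kcal/mol, the span's greatest distance from the median; the margin is on the shift alone, not on how true either model is; the margin of this class is larger than half of its median shift (0.5 kcal/mol against 0.6 kcal/mol): in eight of ten counted steps the barrier shifts the same way, by +0.1 kcal/mol at one end and +1.0 kcal/mol at the other. Worked through for this step, 26.9 kcal/mol plus 0.6 kcal/mol equals 27.5 kcal/mol; in the SMD model of acetonitrile the calculation finds 27.2 kcal/mol; the gap, 0.3 kcal/mol, lies inside the margin; the barrier in the conductor-like model of acetonitrile, left as it is, lies just as far from the value computed in the SMD model of acetonitrile, 0.3 kcal/mol.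

How often such an estimate holds was counted on some computed cases of the class; for further cases it may hold less often.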